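`C1CC1[N+:6](=[CH2:3])[O-:4].CC(=O)[C:2]#[CH:1]`

The bonds to be made are C3-C2 and O4-C1, and the drawing that places them is this: `C1CC1[N+:6](=[CH2:3])[O-:4].CC(=O)[C:2]#[CH:1]>>CC(=O)[C:2]1=[CH:1][O:4][N:6](C2CC2)[CH2:3]1`. The step drawn here, read from left to right, is a 1,3-dipolar cycloaddition of a nitrone to an alkyne. The nitrone `[CH2:3]=[N+:6]([O-:4])C1CC1` has the formal positive charge on N6 and the formal negative charge on O4, a double bond from N6 to the methylene carbon C3, and a cyclopropyl group as the third substituent on N6. The alkyne `[CH:1]#[C:2]C(C)=O` is a methyl ketone: its acetyl group stands on C2 of the triple bond, and C1 at the other end bears one hydrogen. On the product side stands `CC(=O)[C:2]1=[CH:1][O:4][N:6](C2CC2)[CH2:3]1`, a neutral molecule with a five-membered ring. The ring atoms, in order, are O4, N6, C3, C2 and C1. C3-C2 is a new bond, joining the methylene carbon to the alkyne carbon that holds the acetyl group. O4-C1 is a new bond, joining the nitrone oxygen to the alkyne carbon that holds the hydrogen. No pair of atoms bonded on the reactant side is parted on the product side. C3-N6 drops to a single bond, and C2-C1 drops to a double bond. The formal charges on N6 and O4 are gone from the drawing. Both levels are run on one set of geometries, from B3LYP-D3(BJ)/def2-SVP; reaction energies are differences between the separate, relaxed molecules of the two sides; the comparison is of electronic energies in the gas phase. This step's reaction energy is -56.0 kcal/mol at M06-2X/def2-TZVP and -58.3 kcal/mol at ωB97M-V/def2-TZVP: the reaction energy shifts by -2.3 kcal/mol. In this class, with 416 steps counted, the median shift is -2.8 kcal/mol, with eight of ten between -3.7 kcal/mol and -1.9 kcal/mol; this step is among those counted and lies inside that span. For a further step in this class, take 2.8 kcal/mol off the value at M06-2X/def2-TZVP, and the result estimates its reaction energy at ωB97M-V/def2-TZVP, with a margin of 0.9 kcal/mol, that span's farthest reach from its median; that margin is on the change of level alone. Applied to this step, the rule turns -56.0 kcal/mol into -58.8 kcal/mol (less 2.8 kcal/mol); the value computed at ωB97M-V/def2-TZVP is -58.3 kcal/mol, a gap of 0.5 kcal/mol, inside the margin.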